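In `C[n:3]1[n:1][n:4][c:5](-c2ccncc2)[n:6]1>>C[N-:3][N+:6]#[C:5]c1ccncc1.[N:1]#[N:4]` the bonds that have to break are C5-N4 and N3-N1, and the drawn products hold no bond between atoms that were unbonded in the reactant. As drawn, from left to right, this step is a loss of dinitrogen from a 2,5-disubstituted tetrazole to a nitrile imine. The reactant is a five-membered ring of four nitrogen atoms and one carbon atom, running N3, N1, N4, C5, N6 and closing from N6 back to N3. N3 carries a methyl group, C5 carries a pyridine ring, and N1, N4 and N6 carry no substituent. The pyridine ring is a six-membered ring with one nitrogen atom, and it is attached to C5 through the ring carbon opposite that nitrogen. Neither the methyl group nor the pyridine ring has a bond on the list of changes. The reactant is neutral and is drawn with no formal charge on any atom. In the ring, N1 and N4 are neighbours, N1 is bonded to N3 on one side, and N4 is bonded to C5 on the other. The two bonds that break are therefore the two that tie this pair to the rest of the ring, and one reactant molecule gives two product molecules. The pair leaves as dinitrogen, `[N:1]#[N:4]`, in which N1-N4 is drawn as a triple bond and neither atom bears anything else. The other product is the open chain `C[N-:3][N+:6]#[C:5]c1ccncc1`, in which the five-membered ring is gone: C5-N6 is drawn as a triple bond, N6 bears a formal positive charge, and N3, still bonded to N6 and to the methyl group, bears a formal negative charge. B3LYP-D3(BJ)/def2-SVP for energies, geometries and harmonic frequencies alike, an ideal gas at 298.15 K and 1 atm; in this class one molecule passes through the saddle point, and barriers count from the minimum at the reactant end of the path. From electronic to Gibbs free energy a barrier adds three changes: zero-point energy, thermal enthalpy, and entropy times minus the temperature. 44.0 kcal/mol in electronic energy, 38.9 kcal/mol in free energy: a correction of -5.1 kcal/mol. One molecule keeps its translation and nearly all its rotation: the entropy term alone comes to -1.9 kcal/mol. 56 reactions of the class are counted: their median correction is -4.3 kcal/mol, and four of five run from -4.9 kcal/mol to -3.9 kcal/mol; here it lies under that range. For a further reaction of the class: its electronic barrier less 4.3 kcal/mol, margin 0.6 kcal/mol: enough in at least four of five counted reactions. Here: 39.7 kcal/mol with the median correction, 38.9 kcal/mol by the calculation: 0.8 kcal/mol apart, outside the margin.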